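Which bonds have to be made in `O=[C:1]=[CH:3]Cl.CCO[CH:7]=[CH2:4]>>CCO[C@@H:7]1[C:1](=O)[C@@H:3](Cl)[CH2:4]1`? C3-C4 and C1-C7 form, while C3-C1 and C7-C4 each drop to a single bond. The step drawn here, read from left to right, is a [2+2] cycloaddition of a ketene with an alkene to a cyclobutanone.

What are the two molecules? On the left you have chloroketene, `O=[C:1]=[CH:3]Cl`. Read it from the oxygen: a double bond joins the oxygen to C1, and a second double bond joins C1 to C3. C1 carries nothing else, so it has no hydrogen. C3 carries one hydrogen and the chlorine. Its partner is ethyl vinyl ether, `CCO[CH:7]=[CH2:4]`. Here the double bond joins C7 and C4.

What sits on each end of that double bond? C7 carries one hydrogen and the ethoxy group, attached through the ether oxygen. C4 is a methylene end with two hydrogens.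

Now pair the atoms up, and you should do this with the labels in front of you. Which carbon of the ether goes to which carbon of the ketene? As drawn, the ethoxy-bearing C7 bonds to C1, the carbon that holds the ketene oxygen. The methylene end C4 bonds to C3, the carbon that holds the chlorine. Does anything leave? No atom is lost and no hydrogen changes its place, so the chlorine remains on C3 and the ethoxy group remains on C7. The carbon-oxygen double bond at C1 is drawn on both sides of the arrow.

And what is new in `CCO[C@H:7]1[CH2:4][C@H:3](Cl)[C:1]1=O`? It has a ring of four carbons, made up of C7, C1, C3 and C4. C1 is now a ketone carbon flanked by C3 and C7, and the structure is drawn with a defined configuration at both of those flanking carbons.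

Counted from the separated molecules; in this class two molecules meet at the saddle point; all at B3LYP-D3(BJ)/def2-SVP, geometries and harmonic frequencies too, as ideal gases at 298.15 K and 1 atm each. A Gibbs free energy of activation adds to the electronic barrier the changes in zero-point energy, thermal enthalpy and, times minus the temperature, entropy. The barrier goes from 16.3 kcal/mol in electronic energy to 30.7 kcal/mol in free energy: by +14.4 kcal/mol. Two molecules become one unit at the saddle point, so free motion turns into vibration: the entropy term alone comes to +13.8 kcal/mol. 86 reactions counted for the class: a median correction of +14.1 kcal/mol, four in five between +12.9 kcal/mol and +14.9 kcal/mol; here it lies inside that range. What to try on a further reaction of the class: add 14.1 kcal/mol, allow a margin of 1.2 kcal/mol; at least four cases in five stayed inside that. For this reaction the sum is 30.4 kcal/mol, the computed barrier 30.7 kcal/mol: a gap of 0.3 kcal/mol, inside the margin.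

How often such an estimate holds was counted on some computed cases of the class; for further cases it may hold less often.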